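Notes to self on a chain of two computed steps, written so I can rebuild it from the drawings later.

The first structure is `CCC(C)(C)CC=O`, an open-chain aldehyde. With labels it is written `C[C:9](C)([CH2:1][CH:6]=O)[CH2:7][CH3:3]`. C9 is the quaternary carbon in the middle. It holds two methyl groups, the methylene carbon C1 and the methylene carbon C7. C1 holds the aldehyde carbon C6, and C7 holds the methyl carbon C3. H7 is one of the hydrogens on C7, and H3 is one of those on C3.

Labels run through the whole chain; which of several like atoms carries a label into the next step is our convention and no finding. From the first structure to the last, by the labels: C7-C6, C9-H7 and C1-H3 are there at the end and were not at the start; C9-C7, C1-C6, H7-C7 and H3-C3 were there at the start and are not at the end.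

What is open from here? Which molecules stand between the two ends of the chain? How high is each barrier? How far has each changing bond come at its saddle point?

Now the first step. In step 1 C7-C6 forms and C9-C7 and C1-C6 break. Read off the drawing: in the reactant C6 is bonded to C1; in the product it is bonded to C7. C7, in turn, is bonded to C9 in the reactant and not in the product. That gives two molecules, `C=C(C)C` and `CCC=O`, with labels `C[C:9](C)=[CH2:1]` and `O=[CH:6][CH2:7][CH3:3]`. The four-carbon molecule holds C9, its two methyl groups and C1, and C9-C1 rises to a double bond: this is isobutene. The three-carbon molecule is propanal, with C3, C7 and C6 in a row and the oxygen on C6. In it H7 is on C7 and H3 is on C3. The reacting atoms C7, C6, C1 and C9 form a ring of four atoms at the saddle point.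

The energies are electronic energies, without zero-point or thermal corrections; the level is B3LYP-D3/TZVP, the medium the gas phase; a barrier counts from the side before its step, each molecule optimised on its own. Energies: the RGD1 data set's own, at B3LYP-D3/TZVP; bond orders and charges: ours, at B3LYP-D3(BJ)/def2-SVP on its geometries; the set tied each saddle point to its reaction by a trained classifier and reports no path followed from any of them at a DFT level.

How far has each of the three bonds come in that four-atom ring? The optimised structure has C7-C6 at 2.03 Å and C9-C7 at 2.58 Å and C1-C6 at 1.60 Å at the saddle point of step 1. A note on terms before the next numbers: by bond order is meant the Wiberg bond order in the IAO basis, by charge the IAO charge, at B3LYP-D3(BJ)/def2-SVP on the data set's geometries. On that scale the forming bond shows a C7-C6 bond order of 0.50 at the saddle point of step 1, and the two breaking bonds show a C9-C7 bond order of 0.24 and a C1-C6 bond order of 0.82. The bond that is drawn double in isobutene has a C9-C1 bond order of 1.11. How high does this saddle point sit? The calculation finds a barrier of 81.1 kcal/mol for step 1. For the way back it comes out as a reverse barrier of 64.0 kcal/mol for step 1. The step as a whole has a reaction energy of 17.2 kcal/mol for step 1.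

Now the second step, whose reactant side is the pair just drawn. In step 2 C9-H7 and C1-H3 form and H7-C7 and H3-C3 break. By label, C9 and C1 are the two carbons of the double bond in isobutene. C7 and C3 are the two carbons of propanal that are not the aldehyde carbon, and each holds one of the named hydrogens. In the reactants H7 is on C7 and H3 is on C3; in the products the former H7 is on C9 and the former H3 is on C1. Two carbon-hydrogen bonds break and two form. C7-C3 rises to a double bond, and C9-C1 drops to a single bond. The products are `C=CC=O` and `CC(C)C`, with labels `O=[CH:6][CH:7]=[CH2:3]` and `C[CH:9](C)[CH3:1]`. The first is acrolein, whose new double bond stands next to the aldehyde carbon C6. The second is isobutane: C9 holds three methyl groups, C1 among them, and the former H7. The aldehyde group is drawn alike on both sides of this step. The reacting atoms C9, H7, C7, C3, H3 and C1 form a ring of six atoms at the saddle point.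

Which of the two hydrogens sits closer to its new carbon there? The computed geometry has C9-H7 at 1.27 Å and C1-H3 at 1.50 Å and H7-C7 at 1.53 Å and H3-C3 at 1.25 Å at the saddle point of step 2. The two forming bonds show a C9-H7 bond order of 0.56 and a C1-H3 bond order of 0.35. The two breaking bonds show an H7-C7 bond order of 0.33 and an H3-C3 bond order of 0.60. The two carbon-carbon bonds of the ring show a C7-C3 bond order of 1.26 and a C9-C1 bond order of 1.30. And the height? In the calculation there is a barrier of 43.6 kcal/mol for step 2. The way back has a reverse barrier of 42.9 kcal/mol for step 2. Between its two sides stands a reaction energy of 0.7 kcal/mol for step 2.

What does the energy profile look like once the two steps are laid end to end? No number here says that a molecule would take this road. Each step stands in the data set as an entry of its own, and we have laid them end to end: one entry's product side is the next entry's reactant side, and its energies in the two entries agree within 0.05 kcal/mol. For the closing side: this chain ends 17.9 kcal/mol above the starting molecule. For the two barriers set side by side: step 1 has the largest barrier, 81.1 kcal/mol, which is also the largest rise to any later saddle point: judged by electronic energy, it is the slowest step of this chain. For the second saddle point: the saddle point of step 2 lies 60.8 kcal/mol above the starting molecule: the products of step 1 lie 17.2 kcal/mol above the starting molecule, and step 2's barrier of 43.6 kcal/mol comes on top of that. And for the top of the profile: no point of this chain lies higher than the saddle point of step 1, 81.1 kcal/mol above the starting molecule.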